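The bonds to make and break carry their atom labels in the reaction as drawn: `Fc1cc(F)cc(-c2cccc[n:4]2)c1.[CH2:6]1[O:8][O:7]1>>Fc1cc(F)cc(-c2cccc[n+:4]2[O-:8])c1.[CH2:6]=[O:7]`. As drawn, from left to right, this step is an oxidation of a pyridine at nitrogen to its N-oxide by a dioxirane. One bond has to form, N4-O8, and two have to break, O8-O7 and O8-C6. The molecule on the left is a pyridine ring with N4 as its ring nitrogen. N4 has two ring carbons as neighbours and carries no hydrogen, no charge and no substituent. One of those two neighbours bears a phenyl ring, joined through a single carbon-carbon bond, and the other bears only hydrogen. That phenyl ring carries two fluorine atoms, each meta to the bond between the two rings. The other molecule is the dioxirane, a three-membered ring of C6, O7 and O8. C6 is a methylene carbon with two hydrogens, and it is bonded to both oxygens. O7 and O8 are bonded to each other, and neither oxygen has any other substituent. O8 starts out bonded to C6 and O7, and N4 is the atom it ends on. O7-C6 rises to a double bond, and C6 and O7 end up as formaldehyde, a molecule of its own. In the product, N4 bears O8 as its new substituent, with a formal plus charge on N4 and a formal minus charge on O8, and O8 has no other bond. Harmonic frequencies, geometries and energies all come from B3LYP-D3(BJ)/def2-SVP; ideal gases, 1 atm each, 298.15 K; both barriers are heights above the separated molecules; throughout this class two molecules meet at the saddle point. To the electronic barrier are added the changes in zero-point energy and thermal enthalpy and the entropy term, which is minus the temperature times the change in entropy. This step's barrier goes from 10.7 kcal/mol in electronic energy to 22.1 kcal/mol in free energy: by +11.4 kcal/mol. +11.5 kcal/mol is the entropy term by itself: where two molecules moved and turned freely, one unit does so at the saddle point, and the rest has become vibration. Counted over 33 of the class's steps, the correction has a median of +11.9 kcal/mol; the middle four fifths reach from +9.9 kcal/mol to +12.5 kcal/mol; the step told here lies inside that range. Adding 11.9 kcal/mol to the electronic barrier of each of these steps gave the one in free energy to within 2.0 kcal/mol in at least four cases in five: the margin to keep. Tried on this step: 10.7 kcal/mol and 11.9 kcal/mol add up to 22.6 kcal/mol; the calculation gives 22.1 kcal/mol: 0.5 kcal/mol off, inside the margin.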